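Let us start with what is drawn. The reactant `C=C1[CH-:4][C:9](=[CH2:7])[NH2+:5]1` is a ring of four atoms. C9 is bonded to the ammonium nitrogen N5, to the carbanionic carbon C4 and to the exocyclic methylene carbon C7. The remaining ring carbon, between C4 and N5, bears a methylene group of its own. In the product `C=C([CH:4]=[C:9]=[CH2:7])[NH2:5]` the ring is open. C9-N5 breaks, C9-C4 rises to a double bond, and N5 ends as a neutral amino group. No new bond is made, and both formal charges are gone on the product side.

What would one say from the structures alone? The forecaster reasoned that the lone pair on C4 pushes toward C9 while N5 leaves with its bonding pair. It reasoned that a positively charged nitrogen turning neutral should leave readily, so the push should be efficient. The forecaster thought that the cost would be some lost delocalisation of the carbanion and the straightening at C9. The barrier was therefore expected to be low. The forecaster argued that the energy release should pull the saddle point toward the reactant side, so the breaking bond should be only partly stretched there.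

Now to the saddle point, where the reacting atoms form a ring of four atoms. We begin with the breaking bond, for which the optimised structures show a C9-N5 distance of 1.52 Å at the reactant end of the path and a C9-N5 distance of 1.83 Å at the transition state. On that length, the forecast of 1.95 Å for C9-N5 was 0.12 Å too long, which counts as a hit. How far has the bond gone electronically? A word on definitions: bond orders are Wiberg bond orders in the IAO basis and charges are IAO charges, at B3LYP-D3(BJ)/def2-SVP. By that count we find a bond order of 0.56 for C9-N5 at the transition state, and C9-N5 has made 37% of its change in bond order. The two neighbours of C9 show a bond order of 1.47 for C9-C4 and a bond order of 1.73 for C9-C7. As for the place on the path, this is an early transition state, and the path runs in one stage. Where does the bonding pair go? The nitrogen answers with N5 with a charge of -0.21 e at the reactant end of the path and N5 with a charge of -0.33 e at the transition state.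

Only now do we ask about energies, and the convention is this: the level is ωB97M-V/def2-TZVP//B3LYP-D3(BJ)/def2-SVP in the gas phase and the energies are given in electronic energy, unless something else is named; a barrier is counted from the minimum at the reactant end of the path. For the climb out of the ring, the barrier in electronic energy above the minimum at the reactant end of the path in the gas phase, always with the saddle point and the minima on both sides as optimised at B3LYP-D3(BJ)/def2-SVP, comes to 8.8 kcal/mol at B3LYP-D3(BJ)/def2-SVP, 11.0 kcal/mol at M06-2X/def2-TZVP and 9.9 kcal/mol at ωB97M-V/def2-TZVP. The opened chain lies at a reaction energy of -36.7 kcal/mol in electronic energy between the minima at the two ends of the path at ωB97M-V/def2-TZVP//B3LYP-D3(BJ)/def2-SVP in the gas phase. Against the computed height, the blind forecast of 7.0 kcal/mol for the barrier in electronic energy above the minimum at the reactant end of the path at ωB97M-V/def2-TZVP//B3LYP-D3(BJ)/def2-SVP in the gas phase was 2.9 kcal/mol too low.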